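I begin with what sits where. The first molecule is `C[C:9]#[N+:4][CH2-:3]`. C9 carries a methyl group and is bonded to N4. N4 is bonded to C3, a methylene end. The formal positive charge stands on N4 and the formal negative charge on C3. The second molecule is `COC(=O)C[C:2]#[C:6]C`. Its triple bond joins C2 and C6. C6 carries a methyl group. C2 carries a methylene group, and that methylene carries the ester group. One methylene therefore lies between the ester group and C2. Both ends of the triple bond carry a saturated carbon. I commit to that reading and move on.

Now I need to see which atom meets which. Each carbon end of the first molecule must meet one end of the triple bond. C3 can meet C2 or C6. C9 takes the other one. That gives a fork with two branches, and I write both down. Path 1 is `C[C:9]#[N+:4][CH2-:3].COC(=O)C[C:2]#[C:6]C>>COC(=O)C[C:2]1=[C:6](C)[C:9](C)=[N:4][CH2:3]1`. Here C9-C6 forms and C3-C2 forms. Path 2 is `C[C:9]#[N+:4][CH2-:3].COC(=O)C[C:2]#[C:6]C>>COC(=O)C[C:2]1=[C:6](C)[CH2:3][N:4]=[C:9]1C`. Here C9-C2 forms and C3-C6 forms. Two bonds form on each path. Each product holds a five-membered ring. In `COC(=O)C[C:2]1=[C:6](C)[C:9](C)=[N:4][CH2:3]1` the two methyl-bearing carbons C6 and C9 are neighbours, and C2 is bonded to C3. In `COC(=O)C[C:2]1=[C:6](C)[CH2:3][N:4]=[C:9]1C` C9 is bonded to C2, and C6 is bonded to C3. The triple bond C2-C6 is drawn as a double bond in both products, and so is the triple bond C9-N4.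

What should separate the two pairings? The forecaster reasoned that C3 was the nucleophilic end of the first molecule, which is probably mistaken: in a simple nitrile ylide that end is usually the nitrile carbon, here C9. From its premise, it reasoned that C9 was the electrophilic end. The forecaster thought that the two triple-bond carbons were nearly alike. It reasoned that the ester group would drain a little density from C2 through the methylene. In the forecaster's picture, that should make C2 marginally the better partner for C3. It should leave C6 marginally the better partner for C9. The forecaster judged that this bias would point to path 1. On path 2, C9 would have to approach C2, and the forecaster thought that the ester-bearing methylene would get in the way. That should add slightly to the barrier of path 2. The forecaster expected that path 1 would have the lower barrier by a small but real margin.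

The setting, unless another is named: electronic energy, ωB97M-V/def2-TZVP//B3LYP-D3(BJ)/def2-SVP, the gas phase, with a barrier measured from the separated molecules. On the two barriers, the blind forecast that path 1 would have the lower barrier does not hold: the barrier in electronic energy above the separated molecules at ωB97M-V/def2-TZVP//B3LYP-D3(BJ)/def2-SVP in the gas phase on path 1, 10.3 kcal/mol, is higher than that on path 2, 8.8 kcal/mol. The blind forecast of 1.5 kcal/mol for the gap by which path 1 would lie below the other, both barriers taken in electronic energy above the separated molecules at ωB97M-V/def2-TZVP//B3LYP-D3(BJ)/def2-SVP in the gas phase, came out 3.0 kcal/mol too large.

I keep those two heights in mind and go to the transition states. The charges are IAO charges and the bond orders are of Wiberg's kind, in the IAO basis, at B3LYP-D3(BJ)/def2-SVP. I take path 1 and ask how far its new bonds have come. C9-C6 has made 18% of its change in bond order at the transition state of path 1, and C3-C2 has made 18% of its change in bond order. Comparing the pair, C3-C2 and C9-C6 are about equally far along at the transition state of path 1. Path 2 gets the same question. C9-C2 has made 19% of its change in bond order at the transition state of path 2, and C3-C6 has made 20% of its change in bond order. Comparing this pair too, C3-C6 and C9-C2 are about equally far along at the transition state of path 2. Where do these saddle points sit along the way? The transition state is early in both paths.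

Now I put the two paths side by side. Path 2 is favoured over path 1, of the paths computed. The barrier in electronic energy above the separated molecules at ωB97M-V/def2-TZVP//B3LYP-D3(BJ)/def2-SVP in the gas phase of path 2 lies 1.5 kcal/mol below that of path 1.

Next come the charges at the saddle points. I begin with the two carbon ends of the first molecule: the two paths are about the same in the charge on C9 and the charge on C3, all at the transition state. The triple-bond carbons are the atoms that change partners from one path to the other. Path 1 has -0.10 e on C2 at the transition state of path 1 and -0.05 e on C6. Path 2 has -0.09 e on C2 at the transition state of path 2 and -0.07 e on C6.

What about the two products? The reaction energy in electronic energy between the separate, relaxed molecules of the two sides at ωB97M-V/def2-TZVP//B3LYP-D3(BJ)/def2-SVP in the gas phase on path 1, -96.7 kcal/mol, and that on path 2, -97.5 kcal/mol, are about the same. One pair of barriers remains. The barrier in electronic energy above the separated molecules at B3LYP-D3(BJ)/def2-SVP in the gas phase on path 2, 5.5 kcal/mol, is lower than that on path 1, 7.9 kcal/mol.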